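Which bonds change in this palladium step? Here it is: `[Pd:1]([Br:2])([C@H:4]([CH2:6]c1ccc2c(c1F)c(-c1n(CC)cnc1)c[nH]2)C(OC)=O)<-[P:5](C(C)C)(C(C)C)C(C)C>>[PdH:1]<-1([Br:2])(<-[P:5](C(C)C)(C(C)C)C(C)C)<-[CH:6](c2ccc3c(c2F)c(-c2n(CC)cnc2)c[nH]3)=[CH:4]1C(=O)OC` By the drawing, Pd1-H6 forms, and C6-H6 breaks; C6 joins Pd1 as part of the bound alkene. The drawing shows a beta-hydride elimination at palladium. An arrow in the drawing marks a ligand atom that lends electrons to the metal, and arrows from neighbouring carbons stand for one side-on hold. Behind the coordinates and energies stands OrbMol v2 (a neural network potential).

Now read what sits on the metal. In the starting complex Pd1 holds triisopropylphosphine and bromide. At the start H6 and C6 are held by Pd1 in an agostic contact, which the drawing omits. C4 carries a methyl ester, and C6 carries an indole ring, which bears a fluorine beside the point of attachment and an imidazole ring with an ethyl group on one of its nitrogens. On Pd1, C4 lies opposite P5 at the start and the former H6 opposite Br2 at the end; rearranged forms were left out.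

A forecaster saw the drawing, the kind of step and a note on the starting form, and no number. The forecaster reasoned that the agostic contact had already paid much of the cost of bringing H6 to palladium, leaving a short and fairly cheap step. H6 sat opposite the weakly directing bromide, so the contact was judged strong and C6-H6 already stretched, while C4, facing the electron-rich phosphine, was thought to be weakly held and ready to slip into a side-on hold. The ester on C4 was counted as some resistance, as it strengthened the metal-carbon bond and drew away electron density needed for back-donation, whereas the aryl group on C6 was taken to help by stabilising positive character and conjugating with the forming alkene. The fluorine was given only a minor role, and the remote indole NH and imidazole groups were treated as spectators. The product, a hydride with a bound conjugated alkene, was placed level with the start or slightly above it. The saddle was pictured as late-ish, with the hydrogen nearly transferred, Pd1-H6 only slightly longer than a finished hydride bond, C6-H6 well stretched, and the barrier fairly low.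

Now turn to the calculation, and follow the hydrogen first. In the reactant form C6-H6 is 1.19 Å, at the saddle point 1.66 Å. The guess for C6-H6 at the saddle point, 1.50 Å, turned out 0.16 Å too short. Pd1-H6 goes from 1.56 Å at the transition state to 1.53 Å in the product form. The guess for Pd1-H6 in the transition structure, 1.59 Å, ended up 0.03 Å too long.

Next come the remaining contacts around the metal. In the reactant form Pd1-C6 is 2.31 Å, at the transition state 2.24 Å. Pd1-C4 passes from 2.03 Å in the reactant form to 2.15 Å at the saddle and to 2.26 Å in the product form. C4-C6 is 1.50 Å in the reactant form, 1.41 Å at the saddle and 1.37 Å in the product form. Pd1-P5 reads 2.31 Å at the transition state, against 2.38 Å in the reactant form and 2.27 Å in the product form. In the reactant form Pd1-Br2 is 2.44 Å, at the saddle point 2.49 Å, in the product form 2.53 Å. The angle P5-Pd1-H6 moves from 87° at the saddle point to 78° in the product form.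

That leaves the energies. OrbMol v2 imitates ωB97M-V/def2-TZVPD, and a small network taught at that level on like steps corrected the electronic energies. At the end the two groups on the bound alkene stand on one side of the double bond. The zero is the starting form, with gas-phase electronic energy.

On that scale the path crosses a saddle point 3.2 kcal/mol above the start. The path started from one initial conformer. The guess for the barrier, 5.0 kcal/mol, came out 1.8 kcal/mol too high. The end lies at 0.6 kcal/mol against the start, which counts as level. One barrier of the step, forward or back, lies near the method's error. Zero-point energy is left out of the electronic energies, while a hydrogen moves in this step. The remaining steps of the cycle were not calculated.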